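Which groups stand on the reacting atoms of `CC(C)C[SiH2:3][CH2:7]/[CH:5]=[CH:6]/C>>CC(C)C[SiH2:3][C@H:6](C)[CH:5]=[CH2:7]`? The silicon atom Si3 carries two hydrogens and an isobutyl group, joined through that group's methylene carbon, and its fourth bond goes to C7. C7 is a methylene carbon bonded to Si3 and C5. C5 bears one hydrogen and is double-bonded to C6. C6 bears one hydrogen and a methyl group. The double bond is drawn trans, with C7 and the methyl group on opposite sides of it.

What stands on these atoms in the product, `[CH2:7]=[CH:5][C@@H:6](C)[SiH2:3]CC(C)C`? Si3 still carries its two hydrogens and its isobutyl group, and its fourth bond now goes to C6. C6 bears Si3, the methyl group, one hydrogen and C5. These are four different groups, and the structure is drawn with one defined configuration at this stereocentre. C5 keeps its one hydrogen, and C7 is now a terminal methylene carbon with two hydrogens.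

The step drawn here, read from left to right, is a 1,3-silyl shift of an allylsilane.

Which bonds change? Si3-C6 forms and Si3-C7 breaks. C7-C5 rises to a double bond, and C5-C6 drops to a single bond. C5 stays bonded to both of its carbon neighbours throughout, and it carries no bond to silicon in either structure. No hydrogen changes its place, and the isobutyl group and the methyl group pass through the step with their own bonds as drawn.

Which end of the three-carbon unit gains the silicon? The unit runs C7, C5, C6. The end that Si3 leaves carries two hydrogens, and the end that receives it carries a methyl group and one hydrogen. The silicon atom thus passes from a methylene carbon to a carbon bearing a methyl group, and the double bond passes to the opposite side of C5.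

How high is the saddle point between these two structures, how far have Si3-C6 and Si3-C7 come there, and where does this step stand among the others of its class?

Counted from the minimum at the reactant end of the path, the energies are electronic, at B3LYP-D3(BJ)/def2-SVP in the gas phase; how far a bond has come is measured by the share made of its change in Wiberg bond order from end to end of the path. 50.7 kcal/mol is the barrier, +3.4 kcal/mol the reaction energy. At the saddle point Si3-C6 measures 2.33 Å (bond order 0.27) and Si3-C7 measures 2.34 Å (bond order 0.25). The 45 steps of its class, computed alike, have a median of 52% for how far the two forming and breaking bonds have come at the saddle point, and eight of ten lie between 50% and 54%; here it is 51% on the mean: this step lies at the lower edge of that span, within a point of its end. Of these steps the half with a reaction energy of +4.2 kcal/mol or under has its saddle points at a median of 51%, the other half at 53%: in this class the bonds have come less far at the saddle points of the less uphill steps; this step is of the less uphill half. Its class beside two others computed alike, in the order of their median reaction energies; each gives that median and the median of how far the bonds have come at the saddle points: a diimide reduction of an alkene, 229 steps: -71.4 kcal/mol, 21%; a loss of carbon dioxide from a beta-lactone ([2+2] cycloreversion to an alkene), 167 steps: -14.9 kcal/mol, 59%; this step's class, 45 steps: +4.2 kcal/mol, 52%. Of every 100 steps of this step's class 0 have the bond in Si3-C6's place further along at the saddle point, 100 the one in Si3-C7's place, and in 0 the two are level or no call can be made; in this step Si3-C7 is the further along. In this step's class the bonds have come within 2 points of the class's median in eight of ten or more of the steps: so much to allow for on a next step of the class; less far the less uphill that next step is.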